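`[F:9][C:8][F:4].CC(C)CC(C)(C)[C:7]#[CH:3]>>CC(C)CC(C)(C)[C:7]1=[CH:3][C:8]1([F:9])[F:4]`

`[F:9][C:8][F:4].CC(C)(c1ccccc1)[C:7]#[CH:3]>>CC(C)(c1ccccc1)[C:7]1=[CH:3][C:8]1([F:9])[F:4]`

Each of the two reactions drawn here, read from left to right, is an addition of a singlet carbene to an alkyne (a cyclopropene forms).

The single change between the two structures: the isobutyl member has an isobutyl group where the phenyl member has a phenyl group. Everything else is shared. One reactant in both is difluorocarbene, with C8 carrying F9 and F4 and nothing else. The other is a terminal alkyne: C3 bears a hydrogen, C7 bears a quaternary carbon, and C3-C7 is the triple bond. That quaternary carbon carries two methyl groups plus the changed group. Neither C3 nor C7 carries the changed group, and neither does C8. It is bonded to the quaternary carbon, which leaves that carbon between the group and C7. In both members two bonds form, C8-C3 and C8-C7, and no bond breaks as drawn. In the product C3-C7 is drawn as a double bond. Each product is a cyclopropene, a three-membered ring. Its ring atoms are C3, C7 and C8, with F9 and F4 both on C8, the hydrogen on C3, and the quaternary carbon on C7.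

Both kinds of energy rest on the geometries computed at B3LYP-D3(BJ)/def2-SVP, and the harmonic frequencies are computed there too; at 1.0 kcal/mol or less a gap counts as too close to call; the level B3LYP-D3(BJ)/def2-SVP and the gas phase apply to every barrier here; the zero of both barriers is the separated molecules; a free energy here means 298.15 K and an ideal gas at 1 atm for every molecule; at the saddle point the two molecules move as one: of two molecules' translation and rotation only one molecule's is left, and the free energy counts that loss where the electronic energy does not.

For the isobutyl member the barrier in electronic energy is 3.6 kcal/mol, for the phenyl member it is 5.7 kcal/mol, a gap of 2.1 kcal/mol with the isobutyl member as the lower.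

In free energy the calculation gives 15.8 kcal/mol for the isobutyl member and 17.4 kcal/mol for the phenyl member: the isobutyl member has the lower barrier, by 1.6 kcal/mol.

From electronic energy to free energy the isobutyl member's barrier moves by +12.2 kcal/mol and the phenyl member's by +11.7 kcal/mol; the gap between the two, counted as the phenyl member's barrier less the isobutyl member's, changes from +2.1 kcal/mol to +1.6 kcal/mol, by 0.5 kcal/mol.

With 79 pairs of 36 reactions of this class counted, by size, the median move is 11.8 kcal/mol for a barrier and 0.2 kcal/mol for a gap, and eight gaps of ten move by 0.5 kcal/mol or less; the order that is called in electronic energy, in 33 pairs, stands in free energy in 30, is turned round in none and is too close to call in 3; this pair is one of those counted.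

Should a further pair of this class come up, carry the gap over from electronic energy to free energy unchanged and allow 0.5 kcal/mol, which covers eight cases of ten; a single barrier is another matter: its median move, 11.8 kcal/mol, is at least twice the gap's, 0.2 kcal/mol; these numbers are on the change of the kind of energy alone, not on how true the harmonic treatment is.

This pair's own move of the gap, 0.5 kcal/mol, lies within the 0.5 kcal/mol that covers eight cases of ten; the pair's order holds: the isobutyl member has the lower barrier in electronic energy and in free energy.

How often such an estimate holds was counted on some computed cases of the class; for further cases it may hold less often.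

With the geometries unchanged, a better level, ωB97M-V/def2-TZVP, gives electronic barriers of 10.7 kcal/mol for the isobutyl member and 12.2 kcal/mol for the phenyl member.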